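Bonds to make and break, in `Cl[C:9]1=[CH:3][CH:11]=[CH:5][CH2:1][CH2:13]1.C[C:10]#[C:7]C>>Cl[c:9]1[cH:3][cH:11][cH:5][cH:1][cH:13]1.C/[CH:10]=[CH:7]\C`: I must form H1-C10 and H13-C7, and I must break H1-C1 and C13-H13. The step drawn here, read from left to right, is a transfer of two hydrogens from a cyclohexadiene to an alkyne, drawn as one step. H1 goes from C1 to C10. H13 goes from C13 to C7. C1 and C13 are neighbours in the ring, and each gives up one hydrogen. C10 and C7 are the two alkyne carbons, and each takes one. C10-C7 drops to a double bond. C1-C13 gains double-bond character. The ring ends as the benzene ring of `Clc1ccccc1`, and the alkyne ends as the alkene `C/C=C\C`.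

So what do I need to know? How high is the saddle point? What becomes of that number when I change the kind of energy? What becomes of it when I change the level? And the medium? I take these in turn.

I fix my convention now: what follows is electronic energy at ωB97M-V/def2-TZVP on geometries from B3LYP-D3(BJ)/def2-SVP in the gas phase, with each barrier counted from the separated molecules, wherever nothing else is named. On that footing the calculation gives a 36.1 kcal/mol barrier at ωB97M-V/def2-TZVP//B3LYP-D3(BJ)/def2-SVP in the gas phase, in electronic energy, above the separated molecules.

Now I walk through the kinds of energy, one at a time. Next comes a 33.4 kcal/mol barrier at ωB97M-V/def2-TZVP//B3LYP-D3(BJ)/def2-SVP in the gas phase, in electronic energy with zero-point energy, above the separated molecules. Then I reach a 32.8 kcal/mol barrier at ωB97M-V/def2-TZVP//B3LYP-D3(BJ)/def2-SVP in the gas phase, in enthalpy, above the separated molecules. The saddle point then stands at a 45.8 kcal/mol barrier at ωB97M-V/def2-TZVP//B3LYP-D3(BJ)/def2-SVP in the gas phase, in free energy (harmonic, 1 atm), above the separated molecules. One change of treatment brings me to a 45.7 kcal/mol barrier at ωB97M-V/def2-TZVP//B3LYP-D3(BJ)/def2-SVP in the gas phase, in free energy (low modes after Grimme, 1 atm), above the separated molecules. A standard state is the reference concentration or pressure at which each dissolved species is counted in a free energy. With that choice changed, I write a 43.9 kcal/mol barrier at ωB97M-V/def2-TZVP//B3LYP-D3(BJ)/def2-SVP in the gas phase, in free energy (harmonic, 1 M), above the separated molecules. With both changes in place, I have a 43.8 kcal/mol barrier at ωB97M-V/def2-TZVP//B3LYP-D3(BJ)/def2-SVP in the gas phase, in free energy (low modes after Grimme, 1 M), above the separated molecules.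

Now I hold the geometries fixed and change the level alone. Side by side, with the saddle point and the minima on both sides kept as optimised at B3LYP-D3(BJ)/def2-SVP, the barrier in electronic energy above the separated molecules in the gas phase comes to 25.0 kcal/mol at B3LYP-D3(BJ)/def2-SVP, 35.3 kcal/mol at M06-2X/6-311+G(d,p), 25.8 kcal/mol at PBE0-D3(BJ)/def2-TZVP, 30.0 kcal/mol at ωB97X-D/def2-SVP and 36.1 kcal/mol at ωB97M-V/def2-TZVP. Each one has its shift against the geometry's own level. I take them in turn. Here is the first: from B3LYP-D3(BJ)/def2-SVP to M06-2X/6-311+G(d,p)//B3LYP-D3(BJ)/def2-SVP the barrier, counted from the separated molecules, rises by 10.3 kcal/mol; both barriers are in electronic energy in the gas phase. Next, from B3LYP-D3(BJ)/def2-SVP to PBE0-D3(BJ)/def2-TZVP//B3LYP-D3(BJ)/def2-SVP the barrier, counted from the separated molecules, moves by 0.8 kcal/mol: the two values count as about the same; both barriers are in electronic energy in the gas phase. And for the remaining one, from B3LYP-D3(BJ)/def2-SVP to ωB97X-D/def2-SVP//B3LYP-D3(BJ)/def2-SVP the barrier, counted from the separated molecules, rises by 5.0 kcal/mol; both barriers are in electronic energy in the gas phase.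

What does a continuum around the molecules do to the saddle point? I go through two solvents, each with two models. In the calculation, at B3LYP-D3(BJ)/def2-SVP, in electronic energy, a conductor-like polarizable continuum model of acetonitrile in place of the gas phase raises the barrier, counted from the separated molecules, by 1.3 kcal/mol. Next, at B3LYP-D3(BJ)/def2-SVP, in electronic energy, the SMD (solvation model based on density) continuum model of acetonitrile in place of the gas phase raises the barrier, counted from the separated molecules, by 2.3 kcal/mol. Then I turn to the other solvent: at B3LYP-D3(BJ)/def2-SVP, in electronic energy, a conductor-like polarizable continuum model of toluene in place of the gas phase moves the barrier, counted from the separated molecules, by 0.7 kcal/mol: the two values count as about the same. Finally, at B3LYP-D3(BJ)/def2-SVP, in electronic energy, the SMD (solvation model based on density) continuum model of toluene in place of the gas phase raises the barrier, counted from the separated molecules, by 1.9 kcal/mol.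

Where does the step lead? The reaction has a reaction energy of -40.9 kcal/mol at ωB97M-V/def2-TZVP//B3LYP-D3(BJ)/def2-SVP in the gas phase, in electronic energy, between the minima at the two ends of the path. The step shows a reaction energy of -44.1 kcal/mol at B3LYP-D3(BJ)/def2-SVP in the gas phase, in electronic energy, between the minima at the two ends of the path.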